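`FC(F)[C:4]1=[CH:8][C:2](=[O:6])[C:1](=[O:5])[O:3]1>>FC(F)[C:4]([CH:8]=[C:2]=[O:6])=[O:3].[C-:1]#[O+:5]`

`CCOC(=O)[C:4]1=[CH:8][C:2](=O)[C:1](=[O:5])[O:3]1>>CCOC(=O)[C:4]([CH:8]=[C:2]=O)=[O:3].[C-:1]#[O+:5]`

Each of the two reactions drawn here, read from left to right, is a loss of carbon monoxide from a furan-2,3-dione to an alpha-oxoketene.

One group on C4 is the whole change between the two starting rings: the difluoromethyl member has a carbon with two fluorines and one hydrogen there, and the ethoxycarbonyl member has an ethyl ester joined through its carbonyl carbon. Each molecule is a five-membered ring of O3, C1, C2, C8 and C4. C1 is a carbonyl carbon with O5 on it and is bonded to the ring oxygen O3. C2 is the ketone carbon beside it, C8 carries the one ring hydrogen, and C4 is joined to C8 by the ring double bond. In both reactions two bonds break, O3-C1 and C1-C2, and no bond forms between atoms that were apart. C1 leaves with O5 as carbon monoxide, and C1-O5 becomes a triple bond. The ring opens into a chain. O3-C4 rises to a double bond, and O3 is now a ketone oxygen. C8-C4 drops to a single bond. C2-C8 rises to a double bond, and C2 is now the ketene carbon. The changed group sits on C4, an atom in two bonds that change order, next to O3, one end of a breaking bond. The products are carbon monoxide and an alpha-oxoketene with the group on its ketone carbon.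

The numbers compared are electronic energies at B3LYP-D3(BJ)/def2-SVP; the energies in both media rest on the geometries optimised in the gas phase; two barriers that lie 1.0 kcal/mol or less apart count as too close to call; for either member a barrier is the height above the reactant at its lowest located minimum.

The difluoromethyl member's barrier stands at 23.9 kcal/mol and the ethoxycarbonyl member's at 25.0 kcal/mol in the gas phase: the two lie 1.1 kcal/mol apart, and the difluoromethyl member has the lower barrier.

The difluoromethyl member comes to a barrier of 26.8 kcal/mol in a conductor-like polarizable continuum model of acetonitrile, the ethoxycarbonyl member to one of 27.5 kcal/mol: the two lie 0.7 kcal/mol apart, too close to call.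

The change from the gas phase to the conductor-like model of acetonitrile moves the difluoromethyl member's barrier by +2.9 kcal/mol and the ethoxycarbonyl member's by +2.5 kcal/mol; the ethoxycarbonyl member's barrier less the difluoromethyl member's makes a gap of +1.1 kcal/mol before the change and of +0.7 kcal/mol after, a move of 0.4 kcal/mol.

For the 345 pairs counted in this class, which 238 reactions make up, the median size of a barrier's move is 3.0 kcal/mol, that of a gap's move 0.4 kcal/mol; 0.9 kcal/mol or less holds for eight of ten gaps; 196 of the pairs have a gap that is called in the gas phase: in the conductor-like model of acetonitrile the order is kept in 183 of these, turned round in none and too close to call in 13; the count holds this pair too.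

For a further pair of this class, the gap in the gas phase stands for the gap in the conductor-like model of acetonitrile, give or take 0.9 kcal/mol in eight cases of ten; a barrier by itself moves by 3.0 kcal/mol in the median, at least twice as far as a gap (0.4 kcal/mol); these numbers are on the change of medium alone, not on how true the continuum model is.

Worked on this pair: a move of 0.4 kcal/mol, within the 0.9 kcal/mol that eight of ten keep; the order of the two is called in the gas phase and too close to call in the conductor-like model of acetonitrile.

How often such an estimate holds was counted on some computed cases of the class; for further cases it may hold less often.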